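I start at the reactant end, with the two molecules as drawn. The step on my page is `CC[C:3](CC)=[O+:4][O-:9].C[OH:8]>>CC[C:3](CC)([O:4][OH:9])[O:8]C`. The step drawn here, read from left to right, is a gas-phase addition of the O-H bond of a single water or alcohol molecule across a carbonyl oxide.

I read the left partner atom by atom. C3 carries two ethyl groups and a double bond to O4. O4 carries a formal plus charge and is joined to O9. O9 is terminal and carries a formal minus charge. The right partner is small: a methyl group on O8, and O8 holds H8.

Now the right side of the arrow. C3 has four single bonds: two to the ethyl groups, one to O4, one to O8. O8 keeps its methyl group. O4 stays joined to O9, and O9 now holds the former H8. The formal charges are gone.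

I list what has to change. Two bonds form: C3-O8 and O9-H8. One bond breaks: O8-H8. On the drawing, C3-O4 drops to a single bond. So H8 moves from O8 to O9, and O8 becomes the new partner of C3.

I fix my terms now. What follows is electronic energy at B3LYP-D3(BJ)/def2-SVP in the gas phase wherever nothing else is named, with each barrier counted from the complex of the two partners. By bond order is meant the Wiberg bond order in the IAO basis.

Where does the transition state lie? The transition state lies at 34% of the stretch of the path in which the bonds change. I look there at C3-O8, O9-H8 and O8-H8. 34% into the stretch of the path in which the bonds change, the electronic energy at B3LYP-D3(BJ)/def2-SVP in the gas phase stands at 6.8 kcal/mol above the complex of the two partners; C3-O8 is 2.05 Å long (bond order 0.31), O9-H8 is 1.40 Å long (0.32), O8-H8 is 1.10 Å long (0.57).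

How high is that saddle point? The calculation gives a barrier of 6.8 kcal/mol in electronic energy above the complex of the two partners at B3LYP-D3(BJ)/def2-SVP in the gas phase. Right beside it I set a barrier of 6.6 kcal/mol in electronic energy above the complex of the two partners at ωB97M-V/def2-TZVP//B3LYP-D3(BJ)/def2-SVP in the gas phase.

How far have the bond changes come at that point? Judged by how far the bond changes have come at the transition state, 28% on average (under 40% early, over 60% late), the transition state is early; the per cent of the stretch says where it lies on the way, which is another measure.

I turn to the path as a whole. Along the path the bonds change in one stage. Do O9-H8 and O8-H8 change together, or one after the other? Along the path O9-H8 and O8-H8 change together.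

Where does each of the three bonds reach the midpoint of its change? C3-O8 reaches half of its change at 44% of the stretch of the path in which the bonds change. O9-H8 reaches half of its change at 41% of that stretch. O8-H8 reaches half of its change at 41% of that stretch.

Now I read C3-O8, O9-H8 and O8-H8 once more. 96% into the stretch of the path in which the bonds change, the electronic energy at B3LYP-D3(BJ)/def2-SVP in the gas phase stands at 24.0 kcal/mol below the complex of the two partners; C3-O8 is 1.47 Å long (bond order 0.90), O9-H8 is 0.98 Å long (0.80), O8-H8 is 1.81 Å long (0.07). At 96% of that stretch the path is not yet at its end: the energy there lies 4.4 kcal/mol above the minimum at the product end of the path. The step as a whole comes out with a reaction energy of -28.4 kcal/mol in electronic energy between the minima at the two ends of the path at B3LYP-D3(BJ)/def2-SVP in the gas phase.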